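`CC(C)(C)[C:7](=[CH2:2])[CH+:5]/[CH:4]=[CH:1]/C(F)(F)F`

Start with the substrate as drawn. A tert-butyl group stands on C7, and C7 is tied to the methylene end C2 by a double bond. A trifluoromethyl group stands on C1, at the other end of the chain, and C1 is double-bonded to C4. Between C4 and C7 lies C5, a carbon with one hydrogen and the formal positive charge. The two atoms that must meet are C1, which carries the trifluoromethyl group itself, and C2, which sits next to the carbon with the tert-butyl group. The reaction as drawn is `CC(C)(C)[C:7](=[CH2:2])[CH+:5]/[CH:4]=[CH:1]/C(F)(F)F>>CC(C)(C)[C+:7]1[CH2:2][C@@H:1](C(F)(F)F)[CH:4]=[CH:5]1`.

As drawn, from left to right, this step is a 4 pi electrocyclic ring closure of a pentadienyl cation.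

The product holds a ring of five carbons. C2-C1 forms, C5-C4 rises to a double bond, and C2-C7 and C4-C1 each drop to a single bond. The formal positive charge is drawn on C5 in the reactant and on C7 in the product.

How high is the climb to the saddle point of this closure? And when somebody quotes "the barrier", which kind of energy is meant, and counted from where?

Unless something else is named, an energy here is an electronic energy at ωB97M-V/def2-TZVP on geometries from B3LYP-D3(BJ)/def2-SVP in the gas phase, and a barrier is counted from the reactant at its lowest located minimum. On that footing the closure has a barrier in electronic energy above the reactant at its lowest located minimum at ωB97M-V/def2-TZVP//B3LYP-D3(BJ)/def2-SVP in the gas phase that comes to 4.4 kcal/mol.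

Zero-point energy is the vibrational energy that a molecule keeps even in its lowest state. With it included, the closure has a barrier in electronic energy with zero-point energy above the reactant at its lowest located minimum at ωB97M-V/def2-TZVP//B3LYP-D3(BJ)/def2-SVP in the gas phase that comes to 4.0 kcal/mol. Going from electronic energy to electronic energy with zero-point energy at B3LYP-D3(BJ)/def2-SVP in the gas phase moves the barrier, counted from the reactant at its lowest located minimum, by 0.4 kcal/mol, which counts as about the same.

Enthalpy is the next kind on the way. Here the closure has a barrier in enthalpy above the reactant at its lowest located minimum at ωB97M-V/def2-TZVP//B3LYP-D3(BJ)/def2-SVP in the gas phase that comes to 3.3 kcal/mol. Going from electronic energy to enthalpy at B3LYP-D3(BJ)/def2-SVP in the gas phase lowers the barrier, counted from the reactant at its lowest located minimum, by 1.1 kcal/mol.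

Free energy comes next, and it comes in more than one version. In its harmonic form the closure has a barrier in free energy (harmonic, 1 atm) above the reactant at its lowest located minimum at ωB97M-V/def2-TZVP//B3LYP-D3(BJ)/def2-SVP in the gas phase that comes to 5.1 kcal/mol. Going from electronic energy to free energy (harmonic, 1 atm) at B3LYP-D3(BJ)/def2-SVP in the gas phase moves the barrier, counted from the reactant at its lowest located minimum, by 0.7 kcal/mol, which counts as about the same.

The low vibrational modes can also be handled another way. That version gives the closure a barrier in free energy (low modes after Grimme, 1 atm) above the reactant at its lowest located minimum at ωB97M-V/def2-TZVP//B3LYP-D3(BJ)/def2-SVP in the gas phase that comes to 4.9 kcal/mol. Going from electronic energy to free energy (low modes after Grimme, 1 atm) at B3LYP-D3(BJ)/def2-SVP in the gas phase moves the barrier, counted from the reactant at its lowest located minimum, by 0.5 kcal/mol, which counts as about the same.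

One more switch remains, the standard state. The harmonic version there has a barrier in free energy (harmonic, 1 M) above the reactant at its lowest located minimum at ωB97M-V/def2-TZVP//B3LYP-D3(BJ)/def2-SVP in the gas phase that comes to 5.1 kcal/mol. The version with the treated low modes has a barrier in free energy (low modes after Grimme, 1 M) above the reactant at its lowest located minimum at ωB97M-V/def2-TZVP//B3LYP-D3(BJ)/def2-SVP in the gas phase that comes to 4.9 kcal/mol.

Where does the count start? Up to here every barrier has stood on the reactant at its lowest located minimum. The minimum at the reactant end of the path is a starting point of its own. The same saddle point has a barrier in electronic energy above the minimum at the reactant end of the path at ωB97M-V/def2-TZVP//B3LYP-D3(BJ)/def2-SVP in the gas phase that comes to 1.5 kcal/mol.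

Where does the step lead?

The closure has a reaction energy of -40.5 kcal/mol in electronic energy between the minima at the two ends of the path at ωB97M-V/def2-TZVP//B3LYP-D3(BJ)/def2-SVP in the gas phase.

It has a reaction energy of -36.2 kcal/mol in electronic energy between the minima at the two ends of the path at B3LYP-D3(BJ)/def2-SVP in the gas phase.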